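Let us put both partners on the board and read them as drawn. One is `[CH:3]#[N+:7][NH-:9]`, three heavy atoms in a row: C3 carries one hydrogen and a triple bond to N7, N7 bears the formal positive charge, and N9 at the other end carries one hydrogen and the formal negative charge. The other partner is `CN(C)[CH:5]=[CH2:8]`. Its dimethylamino group sits on C5, while C8 is a plain methylene end with nothing but hydrogens on it.

The product is `CN(C)[C@@H:5]1[CH:3]=[N:7][NH:9][CH2:8]1`, a ring of five atoms. C3-C5 forms and N9-C8 forms. So the carbon that bears the amino group is joined to the carbon end of the three-atom partner, and the methylene end is joined to the nitrogen end. Inside the partners, C3-N7 drops to a double bond and C5-C8 drops to a single bond. C5 ends up as a stereocentre, with the amino group still attached.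

That leaves us with questions the drawing cannot settle. Where on the path does the transition state lie? How long are the two new bonds there, and what bond orders do they have? Do the bonds change in one stage or in several? How high is the barrier?

Two conventions, and then we walk. On the bond orders: the bond orders are of Wiberg's kind, in the IAO basis. On the energies: what follows is electronic energy at B3LYP-D3(BJ)/def2-SVP in the gas phase wherever nothing else is named, with each barrier counted from the complex of the two partners.

We start with the place of the saddle point, where the reacting atoms form a ring of five atoms. In the calculation, the transition state comes at 34% of the stretch of the path in which the bonds change, and judged by how far the bond changes have come, the transition state is early.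

Now we look at the two gaps that close the ring at that place. There, 34% into the stretch of the path in which the bonds change, the electronic energy at B3LYP-D3(BJ)/def2-SVP in the gas phase stands at 17.8 kcal/mol above the complex of the two partners; C3-C5 is 2.47 Å long (bond order 0.25), N9-C8 is 2.19 Å long (0.33).

For the height of the climb, the path itself has a 17.8 kcal/mol barrier in electronic energy above the complex of the two partners at B3LYP-D3(BJ)/def2-SVP in the gas phase. On the same geometries, the second method yields an 18.6 kcal/mol barrier in electronic energy above the complex of the two partners at ωB97M-V/def2-TZVP//B3LYP-D3(BJ)/def2-SVP in the gas phase.

Next is the question of stages. The computed profile says that along the path the bonds change in one stage. For each new bond we can also ask where its own midpoint lies: C3-C5 is half changed at 54% of the stretch of the path in which the bonds change, and N9-C8 is half changed at 46% of that stretch.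

Finally we go to the product end of the stretch and look at the same two contacts once more, and at where the energy stands. At that end, 98% into the stretch of the path in which the bonds change, the electronic energy at B3LYP-D3(BJ)/def2-SVP in the gas phase stands at 33.5 kcal/mol below the complex of the two partners; C3-C5 is 1.74 Å long (bond order 0.88), N9-C8 is 1.51 Å long (0.96).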